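Start with what the drawing puts on and next to the reacting atoms: `CO/[C:9]([CH:4]=[CH2:6])=[CH:3]/[CH:1]=[C:2]=O>>CO[C:9]1=[CH:4][CH2:6][C:2](=O)[CH:1]=[CH:3]1`. The step drawn here, read from left to right, is a six-electron ring closure of a dienylketene to a cyclohexa-2,4-dienone.

What stands at the two ends of the reacting chain? One end is C2, the ketene carbon. It has a double bond to oxygen and a double bond to C1, and it bears no hydrogen. The other end is C6, a methylene end with a double bond to C4.

What lies between these ends? Six carbons run in the order C2, C1, C3, C9, C4, C6. Three double bonds alternate with two single bonds along this chain, and the ketene's double bond to oxygen stands beyond them. C1, C3 and C4 each bear one hydrogen.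

Which group sits on the chain? The one substituent is a methoxy group, and it stands on C9. That atom also carries the vinyl group, made up of C4 and C6, and has a double bond to C3. Across this double bond the drawing places C1 and C4 cis to each other, with the methoxy group trans to C1. Neither structure has a formal charge.

Which bonds change? One bond forms, C2-C6, and it joins the two ends of the chain. No bond breaks. C2-C1 drops to a single bond. C3-C9 and C4-C6 each drop to a single bond as well. C1-C3 rises to a double bond, and C9-C4 rises to a double bond.

What is new in the product? The product `CO[C:9]1=[CH:4][CH2:6][C:2](=O)[CH:1]=[CH:3]1` holds a new ring of six carbons. C2 is now a ring ketone carbon, C6 is a ring methylene group, and the methoxy group now stands on the ring.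

B3LYP-D3(BJ)/def2-SVP for energies, geometries and harmonic frequencies alike, an ideal gas at 298.15 K and 1 atm; in this class one molecule passes through the saddle point, and barriers count from the reactant at its lowest located minimum.

A Gibbs free energy of activation adds to the electronic barrier the changes in zero-point energy, thermal enthalpy and, times minus the temperature, entropy.

13.2 kcal/mol in electronic energy, 14.4 kcal/mol in free energy: a correction of +1.2 kcal/mol.

By itself the entropy term is +2.3 kcal/mol: on one molecule's way to the saddle point, translation and nearly all rotation stay as they were.

Over 66 counted reactions of the class: a median of +1.3 kcal/mol, +0.7 kcal/mol to +2.1 kcal/mol for four in five; here it lies inside that range.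

A margin of 0.8 kcal/mol around the electronic barrier plus 1.3 kcal/mol took in at least four in five of these reactions: keep it for a further reaction.

13.2 kcal/mol plus 1.3 kcal/mol makes 14.5 kcal/mol; computed: 14.4 kcal/mol; the gap, 0.1 kcal/mol, lies inside the margin.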